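Take the reaction as drawn and read off which groups sit at its reacting atoms: `CC(=O)N(C)[CH2:6][C:8](=O)[CH:9]=[N+:5]=[N-:7]>>CC(=O)N(C)[CH2:6][CH:9]=[C:8]=O.[N:5]#[N:7]`. The step drawn here, read from left to right, is a Wolff rearrangement.

What do you have on the left? One neutral open-chain molecule with a functional group at each end. At one end stands an amide: a nitrogen that carries a methyl group and an acetyl group. That nitrogen is bonded to C6, a methylene carbon with two hydrogens. C6 is bonded to C8, a ketone carbon that bears a doubly bonded oxygen. C8 is bonded to C9, and C9 carries one hydrogen and the diazo group. In that diazo group N5 is the inner nitrogen, with a formal positive charge, and N7 is the outer one, with a formal negative charge.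

Which bonds must change? Compare the two sides label by label. C6 is bonded to C8 on the left and to C9 on the right, so C6-C8 breaks and C6-C9 forms. The diazo group is lost from the chain: C9-N5 breaks. C8-C9 is a single bond on the left and rises to a double bond. N5-N7 is drawn as a double bond on the left and rises to a triple bond, and N5 and N7 stand as a separate molecule of nitrogen, with no formal charge on either atom.

What is new in the organic product? C9 bears C6, its hydrogen and a double bond to C8, while C8 bears that double bond and its oxygen and nothing else. This end of the chain is a ketene.

What stays untouched? The amide nitrogen remains on C6 with its methyl and acetyl groups, and C6 keeps both hydrogens. The left side holds one molecule, the right side two.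

In this class one molecule passes through the saddle point; level, geometries and harmonic frequencies: B3LYP-D3(BJ)/def2-SVP; an ideal gas, 298.15 K, 1 atm; barriers count from the reactant at its lowest located minimum. Added here are the changes in zero-point energy and thermal enthalpy and the entropy term, which is minus the temperature times the change in entropy. A correction of -3.8 kcal/mol leads from 44.8 kcal/mol in electronic energy to 41.0 kcal/mol in free energy. One molecule keeps its translation and nearly all its rotation: the entropy term alone comes to -0.7 kcal/mol. Four in five of 104 counted reactions of the class show a correction from -5.6 kcal/mol to -3.6 kcal/mol, median -4.9 kcal/mol; here it lies inside that range. For a further reaction of the class: its electronic barrier less 4.9 kcal/mol, margin 1.3 kcal/mol: enough in at least four of five counted reactions. What the median correction gives here, 39.9 kcal/mol, misses the computed 41.0 kcal/mol by 1.1 kcal/mol: inside the margin.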